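At the reactant end of the path stands `[H]/[O+:9]=[C-:5]/[C:6](=C)[C:4](C)(C)C`. In this structure the tert-butyl group is attached through its quaternary carbon C4 to C6, which also carries a terminal methylene group by a double bond. The neighbour of C6 is C5, drawn with a formal negative charge and doubly bonded to the protonated oxygen O9, which bears the formal positive charge. C5 has only these two neighbours. The product, `C=[C:6]=[C:5]([OH:9])[C:4](C)(C)C`, has the same atoms in another arrangement: C4 now sits on C5, O9 is the oxygen of a hydroxyl group, and C6 is the middle carbon of a cumulated pair of double bonds.

Reading one drawing against the other gives the list of changes. C4-C5 forms. C4-C6 breaks. C5-O9 drops to a single bond, and C5-C6 rises to a double bond. The whole tert-butyl group therefore moves from one carbon to the adjacent one, and the reacting atoms C4, C5 and C6 form a ring of three atoms at the transition state.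

Three questions are open for a shift of this kind. Where on the path does the transition state lie? Do the bond changes come in one stage or in several? How high is the barrier?

For the description of the migrating carbon, by bond order is meant the Wiberg bond order in the IAO basis. For the energies, energies are given in electronic energy at B3LYP-D3(BJ)/def2-SVP in the gas phase, unless something else is named, and a barrier is counted from the minimum at the reactant end of the path.

The place to look at the start of the stretch is C4 and its distances to the two carbons between which it moves: 1% into the stretch of the path in which the bonds change, the electronic energy at B3LYP-D3(BJ)/def2-SVP in the gas phase stands at 13.0 kcal/mol above the minimum at the reactant end of the path; C4-C5 is 2.37 Å long (bond order 0.05), C4-C6 is 1.58 Å long (0.90).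

On the position of the saddle point the calculation is explicit: the transition state lies at 50% of the stretch of the path in which the bonds change, and judged by how far the bond changes have come, the transition state is central. As for the course of the changes, along the path the bonds change in one stage. The two bonds to C4 each have their own midpoint. C4-C6 reaches half of its change at 47% of the stretch of the path in which the bonds change. C4-C5 reaches half of its change at 58% of that stretch.

Beyond the saddle point the same two distances remain the thing to watch, now on the product side: 77% into the stretch of the path in which the bonds change, the electronic energy at B3LYP-D3(BJ)/def2-SVP in the gas phase stands at 20.7 kcal/mol above the minimum at the reactant end of the path; C4-C5 is 1.82 Å long (bond order 0.72), C4-C6 is 2.22 Å long (0.12).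

There remains the height of the climb. The path's own level yields a barrier in electronic energy above the minimum at the reactant end of the path at B3LYP-D3(BJ)/def2-SVP in the gas phase that comes to 39.1 kcal/mol. A single-point evaluation on the same geometries returns a barrier in electronic energy above the minimum at the reactant end of the path at ωB97M-V/def2-TZVP//B3LYP-D3(BJ)/def2-SVP in the gas phase that comes to 41.2 kcal/mol.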